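Start with what sits at the reacting atoms, read off the drawing: `CC(=O)[N-:1][N+:7](C)=[CH2:9].C1CC1[CH:3]=[CH2:8]>>CC(=O)[N:1]1[N:7](C)[CH2:9][C@@H:3](C2CC2)[CH2:8]1`. As drawn, from left to right, this step is a 1,3-dipolar cycloaddition of an azomethine imine to an alkene.

The azomethine imine `[CH2:9]=[N+:7](C)[N-:1]C(C)=O` is a chain of three atoms. C9 at one end is a methylene carbon, bearing two hydrogens and double-bonded to N7. N7 in the middle carries the formal positive charge and a methyl group. N1 at the other end carries the formal negative charge and an acetyl group, so its neighbour outside the chain is a carbonyl carbon.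

The alkene `[CH2:8]=[CH:3]C1CC1` has two different ends. C8 is a terminal methylene carbon with two hydrogens. C3 bears one hydrogen and a cyclopropyl group, so a three-membered ring hangs directly on C3. The three carbons of that ring keep all their bonds in the product as drawn.

The labels fix the pairing: C9 meets C3, and N1 meets C8. The methylene end of the azomethine imine bonds to the substituted alkene carbon, and the nitrogen with the acetyl group bonds to the terminal one. Two bonds form, C9-C3 and N1-C8. C9-N7 drops to a single bond, and C3-C8 drops to a single bond. No bond breaks as drawn.

What is new in the product `CC(=O)[N:1]1[CH2:8][C@H:3](C2CC2)[CH2:9][N:7]1C` is a five-membered ring of N1, N7, C9, C3 and C8, with the two nitrogens adjacent and both formal charges gone. N1 bears the acetyl group, N7 the methyl group, and C3 the cyclopropyl group and one hydrogen, as a stereocentre in the drawing.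

The geometries come from B3LYP-D3(BJ)/def2-SVP; the barriers, electronic energies in the gas phase, count from the separated molecules. -9.6 kcal/mol: by so much this step's barrier moves from B3LYP/def2-SVP, 16.5 kcal/mol, to B3LYP-D3(BJ)/def2-SVP, 6.9 kcal/mol. For that change the class's median is -9.6 kcal/mol over 95 steps computed alike; eight of ten lie between -10.3 kcal/mol and -8.2 kcal/mol; this step lies inside that span. Add the class's median to a barrier at B3LYP/def2-SVP: in eight of ten or more of these steps the sum lay within 1.4 kcal/mol of the barrier at B3LYP-D3(BJ)/def2-SVP; on a next step of the class allow for as much. Held against this step: the sum, 6.9 kcal/mol, lies 0.0 kcal/mol from the barrier at B3LYP-D3(BJ)/def2-SVP, 6.9 kcal/mol: inside the allowance.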